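Each reaction joins a nitrile oxide to the same alkene, `[CH2:7]=[CH:3]COC`: the cyclopropyl member starts from `[O-:6][N+:2]#[C:5]C1CC1`, the isopropyl member from `CC(C)[C:5]#[N+:2][O-:6]`. In both, the dipole's carbon C5 carries the alkyl group, and the alkene offers C3, which bears the methoxymethyl arm, and the methylene end C7. C5-C3 and O6-C7 are the two new bonds, and C5, N2, O6, C7 and C3 close into a five-membered ring, as in `COC[C@@H:3]1[CH2:7][O:6][N:2]=[C:5]1C1CC1`. The one change is the group on C5, an atom that gains a bond. Both groups reach C5 through a saturated carbon bearing one hydrogen; in one, that carbon belongs to a three-membered ring, and in the other it carries two methyl groups.

From these structures one would expect the inductive effects of the two groups to be similar. The forecaster reasoned that the bent ring bonds of cyclopropyl could overlap with the pi system of the dipole, and that this would help the reactant and the transition state to a comparable degree. It expected little net electronic change from that overlap. The forecaster pictured the two methyls of isopropyl brushing against the incoming alkene near the forming C5-C3 bond, whereas the cyclopropyl ring was thought to present a compact triangle. The forecaster judged that this small relief should favour the cyclopropyl case slightly. The forecaster concluded that the cyclopropyl barrier would be marginally lower and that the two barriers would be effectively the same.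

Unless something else is named, an energy here is an electronic energy at ωB97M-V/def2-TZVP on geometries from B3LYP-D3(BJ)/def2-SVP in the gas phase, and a barrier is counted from the separated molecules. The blind forecast that the two barriers would come out about the same does not hold: the barrier in electronic energy above the separated molecules at ωB97M-V/def2-TZVP//B3LYP-D3(BJ)/def2-SVP in the gas phase for the cyclopropyl member, 13.8 kcal/mol, is higher than that for the isopropyl member, 12.6 kcal/mol. On the size of the difference, the blind forecast of 0.6 kcal/mol for the gap between the two barriers in electronic energy above the separated molecules at ωB97M-V/def2-TZVP//B3LYP-D3(BJ)/def2-SVP in the gas phase came out 0.6 kcal/mol too small. Between the two members, the barrier in electronic energy above the separated molecules at ωB97M-V/def2-TZVP//B3LYP-D3(BJ)/def2-SVP in the gas phase of the cyclopropyl member lies 1.2 kcal/mol above that of the isopropyl member.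

The group on C5 stands right beside the new bond C5-C3, and O6-C7 is the new bond at the other end of the dipole. How far has each of these bonds come at the transition state, and what charge sits on the reacting atoms? Bond orders are Wiberg bond orders in the IAO basis and charges are IAO charges, at B3LYP-D3(BJ)/def2-SVP. The transition state is early in both members. The two members are about the same in the share of its change in bond order that C5-C3 has made, the share of its change in bond order that O6-C7 has made, the charge on C5, the charge on O6, the charge on C3 and the charge on C7, all at the transition state.

The step ends in the five-membered ring in both members. The reaction energy in electronic energy between the separate, relaxed molecules of the two sides at ωB97M-V/def2-TZVP//B3LYP-D3(BJ)/def2-SVP in the gas phase for the isopropyl member, -49.1 kcal/mol, and that for the cyclopropyl member, -49.6 kcal/mol, are about the same. Finally, with the barriers taken at the geometry's own level, the barrier in electronic energy above the separated molecules at B3LYP-D3(BJ)/def2-SVP in the gas phase for the isopropyl member, 7.4 kcal/mol, is lower than that for the cyclopropyl member, 8.8 kcal/mol.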